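`O=[S@@:1]1[CH2:7][CH:5]=[CH:2][C@@H:8](C2CC2)[O:6]1`

Six atoms make up the ring in which the bonds change: S1, C7, C5, C2, C8 and O6. As drawn, S1 is joined to C7 and to O6 and bears a further oxygen outside the ring, C8 is joined to O6 and bears the cyclopropyl group, and C5 and C2 share the one carbon-carbon double bond. The reaction reads `O=[S@@:1]1[CH2:7][CH:5]=[CH:2][C@@H:8](C2CC2)[O:6]1>>O=[S:1]=[O:6].C1CC1/[CH:8]=[CH:2]/[CH:5]=[CH2:7]`. As drawn, from left to right, this step is a retro-hetero-Diels-Alder loss of sulfur dioxide from a sultine to a diene.

Which bonds have to change for the two products to appear? C7-S1 breaks and C8-O6 breaks. In the drawn products, C7-C5 rises to a double bond, C2-C8 rises to a double bond, O6-S1 rises to a double bond, and C5-C2 drops to a single bond. S1 departs with both of its oxygens as one small molecule, while the four carbons C7, C5, C2 and C8 stay in one chain, with the cyclopropyl group on C8. The transition state is exo.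

How high is the pass between the sultine and its two products, and what does that height refer to? One saddle point can carry several numbers, and each of them needs its convention. Energies are given in electronic energy at ωB97M-V/def2-TZVP//B3LYP-D3(BJ)/def2-SVP in the gas phase, unless something else is named, and a barrier is counted from the reactant at its lowest located minimum. For this saddle point the calculation finds a barrier in electronic energy above the reactant at its lowest located minimum at ωB97M-V/def2-TZVP//B3LYP-D3(BJ)/def2-SVP in the gas phase that comes to 21.9 kcal/mol.

What becomes of that height when the geometries stay as they are and the energy is taken at other levels? The barrier in electronic energy above the reactant at its lowest located minimum in the gas phase, always with the saddle point and the minima on both sides as optimised at B3LYP-D3(BJ)/def2-SVP, comes to 16.2 kcal/mol at B3LYP-D3(BJ)/def2-SVP, 15.4 kcal/mol at B3LYP-D3(BJ)/6-31G(d), 25.6 kcal/mol at M06-2X/6-31G(d), 24.6 kcal/mol at ωB97X-D/def2-SVP and 21.9 kcal/mol at ωB97M-V/def2-TZVP. Each of these can also be held against the level of the geometry. Taken one at a time, set against B3LYP-D3(BJ)/def2-SVP, B3LYP-D3(BJ)/6-31G(d)//B3LYP-D3(BJ)/def2-SVP moves the barrier, counted from the reactant at its lowest located minimum, by 0.8 kcal/mol, which counts as about the same, both in electronic energy in the gas phase. Next, set against B3LYP-D3(BJ)/def2-SVP, M06-2X/6-31G(d)//B3LYP-D3(BJ)/def2-SVP raises the barrier, counted from the reactant at its lowest located minimum, by 9.4 kcal/mol, both in electronic energy in the gas phase. Then, set against B3LYP-D3(BJ)/def2-SVP, ωB97X-D/def2-SVP//B3LYP-D3(BJ)/def2-SVP raises the barrier, counted from the reactant at its lowest located minimum, by 8.4 kcal/mol, both in electronic energy in the gas phase.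

Does a surrounding continuum change the height of the pass? The calculation treats four continuum models. Going from the gas phase to a conductor-like polarizable continuum model of acetonitrile at B3LYP-D3(BJ)/def2-SVP, in electronic energy, moves the barrier, counted from the reactant at its lowest located minimum, by 0.4 kcal/mol, which counts as about the same. In turn, going from the gas phase to the SMD (solvation model based on density) continuum model of acetonitrile at B3LYP-D3(BJ)/def2-SVP, in electronic energy, moves the barrier, counted from the reactant at its lowest located minimum, by 0.2 kcal/mol, which counts as about the same. Next, going from the gas phase to a conductor-like polarizable continuum model of toluene at B3LYP-D3(BJ)/def2-SVP, in electronic energy, moves the barrier, counted from the reactant at its lowest located minimum, by 0.2 kcal/mol, which counts as about the same. Then, going from the gas phase to the SMD (solvation model based on density) continuum model of toluene at B3LYP-D3(BJ)/def2-SVP, in electronic energy, moves the barrier, counted from the reactant at its lowest located minimum, by 0.1 kcal/mol, which counts as about the same.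

Where does the step lead once the ring has opened? The step has a reaction energy in electronic energy between the minima at the two ends of the path at B3LYP-D3(BJ)/def2-SVP in the gas phase that comes to 6.3 kcal/mol. It also has a reaction energy in electronic energy between the minima at the two ends of the path at ωB97M-V/def2-TZVP//B3LYP-D3(BJ)/def2-SVP in the gas phase that comes to 7.4 kcal/mol.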